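The forecaster saw the structures, the list of changing bonds, the level and the medium. Every number of the calculation stayed hidden from it.

The drawing is easy enough to read. The reactant is `C[C:6]1=[C:7](F)[CH2:5][S:2](=O)(=O)[CH2:1]1`, a five-membered ring in which S2 carries two oxygens and is bonded to the methylene carbons C1 and C5. C6 and C7 share the ring double bond, with a methyl group on C6 and a fluorine on C7. The product side holds the diene `[CH2:1]=[C:6](C)[C:7](=[CH2:5])F` and sulfur dioxide, `O=[S:2]=O`. So C1-S2 and C5-S2 break and the ring opens. C5-C7 and C6-C1 rise to double bonds, and C7-C6 drops to a single bond.

The forecaster reasoned that both carbon-sulfur bonds would break in a single step as the sulfur left and the new double bonds took shape. The forecaster judged that the methyl group and the fluorine should lower the barrier somewhat, and that the main picture would stay that of the unsubstituted ring. The forecaster concluded with a firm figure for the barrier in electronic energy.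

The two breaking bonds were thought to be equivalent apart from the remote groups, so the forecaster expected a nearly symmetric saddle point. It expected the fluorine side to trail slightly, which should leave C5-S2 a touch shorter than C1-S2. The forecaster reasoned that both bonds would be stretched by the usual amount for this kind of loss of sulfur dioxide. That stretching should place the transition state roughly midway, and the forecaster judged it central.

The calculation locates a saddle point with a single imaginary frequency of 329i cm-1, and the path runs in one stage. The optimised ring starts from C5-S2 at 1.84 Å at the reactant end of the path and C1-S2 at 1.84 Å. The transition state has C5-S2 at 2.22 Å at the transition state; the forecast of 2.36 Å for C5-S2 came out 0.14 Å too long, which counts as a hit. Its partner in the ring shows C1-S2 at 2.35 Å. The forecast of 2.40 Å for C1-S2 came out 0.05 Å too long, which counts as a hit.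

Next, how far have the bonds come? The charges are IAO charges and the bond orders are of Wiberg's kind, in the IAO basis, at B3LYP-D3(BJ)/def2-SVP. The two carbon-sulfur bonds carry a C5-S2 bond order of 0.40 at the transition state and a C1-S2 bond order of 0.33. The carbon frame shows a C5-C7 bond order of 1.31, a C6-C1 bond order of 1.37 and a C7-C6 bond order of 1.42. The sulfur atom goes from a charge of 1.93 e on S2 at the reactant end of the path to a charge of 1.54 e on S2 at the transition state. The methylene carbon C5 goes from a charge of -0.46 e on C5 at the reactant end of the path to a charge of -0.39 e on C5 at the transition state, and its counterpart C1 goes from a charge of -0.44 e on C1 at the reactant end of the path to a charge of -0.31 e on C1 at the transition state. Along the path C1-S2 and C5-S2 change together. The two breaking bonds have made 52% of their change in bond order on average at the transition state, with a synchronicity of 0.93 at the transition state. The blind forecast that the transition state would be central holds: the transition state is central.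

What does it cost to open the ring? Unless something else is named, an energy here is an electronic energy at ωB97M-V/def2-TZVP on geometries from B3LYP-D3(BJ)/def2-SVP in the gas phase, and a barrier is counted from the reactant at its lowest located minimum. The calculation assigns the whole change a reaction energy of 15.1 kcal/mol in electronic energy between the separate, relaxed molecules of the two sides at ωB97M-V/def2-TZVP//B3LYP-D3(BJ)/def2-SVP in the gas phase. Next comes the height of the climb itself. On the geometries optimised at B3LYP-D3(BJ)/def2-SVP, the saddle point's and those of the minima on both sides, the barrier in electronic energy above the reactant at its lowest located minimum in the gas phase comes to 20.0 kcal/mol at B3LYP-D3(BJ)/def2-SVP, 25.7 kcal/mol at B3LYP-D3(BJ)/def2-TZVP, 29.9 kcal/mol at M06-2X/6-31G(d), 27.4 kcal/mol at PBE0-D3(BJ)/def2-SVP and 33.9 kcal/mol at ωB97M-V/def2-TZVP. The blind forecast of 34.0 kcal/mol for the barrier in electronic energy above the reactant at its lowest located minimum at ωB97M-V/def2-TZVP//B3LYP-D3(BJ)/def2-SVP in the gas phase came out 0.1 kcal/mol too high, which counts as a hit.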